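`CCC[C:9](=[CH2:7])[CH2:1][B-:6](F)(F)[N+:3](C)=[CH2:4]`

The bonds to be made and broken are C7-C4, which forms, and C1-B6, which breaks, in the reaction `CCC[C:9](=[CH2:7])[CH2:1][B-:6](F)(F)[N+:3](C)=[CH2:4]>>CCC[C:9]([CH2:7][CH2:4][N:3](C)[B:6](F)F)=[CH2:1]`. As drawn, from left to right, this step is a transfer of the allyl group from boron to the imine carbon within the adduct of an allylborane with an imine, over a ring of six, giving an aminoborane. The reactant `[CH2:7]=[C:9](CCC)[CH2:1][B-:6](F)(F)[N+:3](=[CH2:4])C` carries formal charges on two neighbouring atoms: a negative one on B6 and a positive one on N3. Boron B6 bears two fluorine atoms, N3 and the methylene carbon C1. N3 bears a methyl group and is double-bonded to the methylene carbon C4. C1 is joined to C9, which carries a propyl chain and a double bond to the terminal methylene carbon C7. Other drawn bonds change as well: C7-C9 drops to a single bond, C9-C1 rises to a double bond, and N3-C4 drops to a single bond. The product `[CH2:1]=[C:9](CCC)[CH2:7][CH2:4][N:3](C)[B:6](F)F` holds a new link from C7 through C4 to N3 and a terminal methylene carbon at C1; B6 bears the two fluorine atoms and N3, and neither B6 nor N3 carries a formal charge. On geometries from B3LYP-D3(BJ)/def2-SVP throughout: electronic energies in the gas phase, with barriers from the reactant at its lowest located minimum. This step's numbers are for its boat transition state. From M06-2X/def2-TZVP to ωB97M-V/def2-TZVP this step's barrier goes from 14.5 kcal/mol to 15.6 kcal/mol: by +1.1 kcal/mol. Of its class 192 steps are computed alike: for them that move has a median of +0.9 kcal/mol, and eight of ten lie between +0.5 kcal/mol and +1.2 kcal/mol: this step lies inside that span. On a next step computed alike the M06-2X/def2-TZVP barrier and the class's median together estimate the barrier that ωB97M-V/def2-TZVP would give, allowance 0.4 kcal/mol: in the class itself that held for eight of ten or more of the steps. On this step itself the barrier at M06-2X/def2-TZVP lies 1.1 kcal/mol from the one at ωB97M-V/def2-TZVP; the median added brings it to 15.4 kcal/mol, 0.2 kcal/mol away: within the allowance. This step belongs to the 192 steps counted.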